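Start at the reactant end of the path, with the molecule as drawn, and keep your eye on the labels. Here is the reaction, read from left to right: `C[N+:2](=[CH2:7])[CH-:5]/[CH:10]=[C:6](/c1ccccn1)[CH3:1]>>C[N:2]([CH3:7])/[CH:5]=[CH:10]\[C:6](c1ccccn1)=[CH2:1]`.

Take the left side atom by atom. N2 is drawn with a plus sign and C5 with a minus sign. N2 bears a methyl group, a double bond to the methylene carbon C7 and a single bond to C5. From C5 the chain runs on to C10, and C10 is double-bonded to C6. C6 holds a pyridine ring, six-membered with one ring nitrogen, and also the methyl carbon C1. H1 is one of the three hydrogens on C1.

Now take the right side. Neither plus nor minus sign remains there. N2 has three single bonds: to the methyl group it already had, to C5 and to C7. C7 has become a second methyl group on N2, and it holds the former H1. C5 is double-bonded to C10, and C1 is a methylene end, double-bonded to C6.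

The step drawn here, read from left to right, is a [1,6] shift of hydrogen from a methyl group, cis to the dipole on the far carbon of the vinyl group, to the methylene end of a vinyl azomethine ylide, giving an N-methyl-1-aminodiene.

Read the changes off the drawing. H1-C1 breaks and H1-C7 forms: one bond to hydrogen is lost, and one new bond to hydrogen appears at the other end of the chain. Trace that chain from carbon to carbon and you pass C6, C10, C5 and N2. Along it, C1-C6 rises to a double bond and C10-C5 rises to a double bond, while C6-C10 drops to a single bond and N2-C7 drops to a single bond.

Before we walk the path, two conventions. For the energies, what follows is electronic energy at B3LYP-D3(BJ)/def2-SVP in the gas phase, with each barrier counted from the minimum at the reactant end of the path, wherever nothing else is named. For the bonds, by bond order is meant the Wiberg bond order in the IAO basis, by charge the IAO charge.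

Look at H1 with its two carbons, C1 and C7: the point at 1% of the stretch of the path in which the bonds change has an electronic energy at B3LYP-D3(BJ)/def2-SVP in the gas phase of 1.0 kcal/mol above the minimum at the reactant end of the path, with 1.96 Å for H1-C7 (bond order 0.09), 1.13 Å for H1-C1 (0.85).

How high is the pass? The calculation gives a barrier of 4.0 kcal/mol at B3LYP-D3(BJ)/def2-SVP in the gas phase, in electronic energy, above the minimum at the reactant end of the path. Beside it stands a barrier of 6.0 kcal/mol at ωB97M-V/def2-TZVP//B3LYP-D3(BJ)/def2-SVP in the gas phase, in electronic energy, above the minimum at the reactant end of the path.

Where does the transition state lie? Early or late is judged here by the bond orders: on average the two forming and breaking bonds have come 37% of their way at the transition state (early under 40%, late over 60%), which makes it early; the place on the way, in per cent of the stretch, is a second measure. On that second measure, 43% of the stretch of the path in which the bonds change lies before the transition state. The path has a single stage.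

Where do you find H1 between C1 and C7 further along the path? The point at 75% of the stretch of the path in which the bonds change has an electronic energy at B3LYP-D3(BJ)/def2-SVP in the gas phase of 8.8 kcal/mol below the minimum at the reactant end of the path, with 1.12 Å for H1-C7 (bond order 0.83), 1.74 Å for H1-C1 (0.11). At 75% of that stretch the path is not yet at its end: the energy there lies 10.0 kcal/mol above the minimum at the product end of the path. The step as a whole carries a reaction energy of -18.8 kcal/mol at B3LYP-D3(BJ)/def2-SVP in the gas phase, in electronic energy, between the minima at the two ends of the path.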